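The ring in which the bonds change has six atoms, and it can be traced in the reaction as drawn: `CS/[CH:3]=[CH:8]/[CH:4]=[CH2:9].Fc1cccc([CH:5]=[O:7])c1>>CS[C@@H:3]1[CH:8]=[CH:4][CH2:9][O:7][C@H:5]1c1cccc(F)c1`. C3, which bears the sulfur, C8, C4 and C9 come from the diene chain, while C5 and O7 are the aldehyde group of the fluorinated partner. Two bonds form: C3-C5 forms and C9-O7 forms. C8-C4 rises to a double bond, while C3-C8, C4-C9 and C5-O7 each drop to a single bond. The step drawn here, read from left to right, is a hetero-Diels-Alder reaction of a diene with a heterodienophile.

A sceptic now asks what "the barrier" of this one saddle point is. Which kind of energy is being quoted? Which level stands behind it? Any figure needs its terms stated beforehand: the setting, unless another is named: electronic energy, ωB97M-V/def2-TZVP//B3LYP-D3(BJ)/def2-SVP, the gas phase, with a barrier measured from the separated molecules. On those terms the saddle point stands at a barrier of 25.9 kcal/mol at ωB97M-V/def2-TZVP//B3LYP-D3(BJ)/def2-SVP in the gas phase, in electronic energy, above the separated molecules.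

What does a bare electronic number leave out? The first correction to examine is the zero-point energy, and the calculation arrives at a barrier of 27.8 kcal/mol at ωB97M-V/def2-TZVP//B3LYP-D3(BJ)/def2-SVP in the gas phase, in electronic energy with zero-point energy, above the separated molecules. Next comes a barrier of 26.9 kcal/mol at ωB97M-V/def2-TZVP//B3LYP-D3(BJ)/def2-SVP in the gas phase, in enthalpy, above the separated molecules. Free energy is the next thing to ask about. The saddle point then stands at a barrier of 42.1 kcal/mol at ωB97M-V/def2-TZVP//B3LYP-D3(BJ)/def2-SVP in the gas phase, in free energy (harmonic, 1 atm), above the separated molecules. For comparison, at B3LYP-D3(BJ)/def2-SVP in the gas phase, free energy (harmonic, 1 atm) in place of electronic energy raises the barrier, counted from the separated molecules, by 16.2 kcal/mol.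

How much depends on the way soft vibrations are handled? The treatment of low modes after Grimme gives each vibration an entropy between that of a harmonic oscillator and that of a free rotor, the closer to the rotor the softer the vibration, while zero-point energy and enthalpy stay harmonic. With that treatment the calculation places the saddle point at a barrier of 42.7 kcal/mol at ωB97M-V/def2-TZVP//B3LYP-D3(BJ)/def2-SVP in the gas phase, in free energy (low modes after Grimme, 1 atm), above the separated molecules.

The standard state remains to be checked. The harmonic route ends at a barrier of 40.3 kcal/mol at ωB97M-V/def2-TZVP//B3LYP-D3(BJ)/def2-SVP in the gas phase, in free energy (harmonic, 1 M), above the separated molecules, the route after Grimme at a barrier of 40.8 kcal/mol at ωB97M-V/def2-TZVP//B3LYP-D3(BJ)/def2-SVP in the gas phase, in free energy (low modes after Grimme, 1 M), above the separated molecules.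

What does the level of theory do when the geometries are held fixed? One set of structures, the saddle point and the minima on both sides as optimised at B3LYP-D3(BJ)/def2-SVP, gives a barrier in electronic energy above the separated molecules in the gas phase of 19.5 kcal/mol at B3LYP-D3(BJ)/def2-SVP, 24.8 kcal/mol at M06-2X/def2-TZVP, 21.0 kcal/mol at PBE0-D3(BJ)/def2-TZVP and 25.9 kcal/mol at ωB97M-V/def2-TZVP. Taking the level of the geometries as the reference, from B3LYP-D3(BJ)/def2-SVP to M06-2X/def2-TZVP//B3LYP-D3(BJ)/def2-SVP the barrier, counted from the separated molecules, rises by 5.3 kcal/mol; both barriers are in electronic energy in the gas phase. Likewise, from B3LYP-D3(BJ)/def2-SVP to PBE0-D3(BJ)/def2-TZVP//B3LYP-D3(BJ)/def2-SVP the barrier, counted from the separated molecules, rises by 1.5 kcal/mol; both barriers are in electronic energy in the gas phase.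

Where does the step lead? The step has a reaction energy of -19.8 kcal/mol at ωB97M-V/def2-TZVP//B3LYP-D3(BJ)/def2-SVP in the gas phase, in electronic energy, between the minima at the two ends of the path. The step shows a reaction energy of -15.0 kcal/mol at B3LYP-D3(BJ)/def2-SVP in the gas phase, in electronic energy, between the minima at the two ends of the path. This step's numbers are for its exo transition state, which lies above the endo one.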